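The groups at the reacting atoms can be read straight off the drawing: `C[SiH:6](C)[CH2:2][C:9](c1ccc(C=O)cc1)=[O:5]>>C[SiH:6](C)[O:5][C:9](c1ccc(C=O)cc1)=[CH2:2]`. The step drawn here, read from left to right, is a 1,3-shift of a silyl group from carbon to oxygen.

The starting molecule is a ketone with a silyl group on the carbon next to its carbonyl. Si6 carries two methyl groups and one hydrogen, and its fourth bond goes to C2. C2 is a methylene carbon, with two hydrogens and bonds to Si6 and C9. C9 is the ketone carbon, double-bonded to O5, and its third neighbour is a benzene ring. That ring has a formyl group at the para position, so the molecule holds two carbonyl groups: the ketone at C9 and an aldehyde across the ring. The aldehyde carbon and its oxygen carry no labels, and they stand unchanged on both sides of the drawing. In the reactant, O5 is bonded to C9 alone. Counted along the chain, Si6, C2, C9 and O5 are four atoms in a row. No atom carries a formal charge on either side.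

Four bonds change between the labelled atoms. Si6-C2 breaks and Si6-O5 forms, while C2-C9 rises to a double bond and C9-O5 drops to a single bond.

The product is a silyl enol ether. New in it are the silicon-oxygen bond and the carbon-carbon double bond: O5 now bears Si6 and C9, and C2 is a methylene end double-bonded to C9.

Both barriers count from the reactant at its lowest located minimum, at B3LYP-D3(BJ)/def2-SVP in the gas phase, with geometries and harmonic frequencies of that level; in this class one molecule passes through the saddle point. Added here is the change in zero-point energy, the energy that a molecule's vibrations keep even at absolute zero. 33.0 kcal/mol in electronic energy, 31.9 kcal/mol with zero-point energy: a correction of -1.1 kcal/mol. 135 reactions of the class are counted: their median correction is -1.0 kcal/mol, and four of five run from -1.2 kcal/mol to -0.8 kcal/mol. A margin of 0.2 kcal/mol around the electronic barrier less 1.0 kcal/mol took in at least four in five of these reactions: keep it for a further reaction. Here: 33.0 kcal/mol less 1.0 kcal/mol leaves 32.0 kcal/mol, against 31.9 kcal/mol computed: 0.1 kcal/mol apart, inside the margin.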